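In `CO[c:7]1[cH:3][cH:8]o[cH:4]1.c1ccc([N:6]=[O:1])cc1>>CO[C:7]1=[CH:3][C@H:8]2O[C@@H:4]1[O:1][N:6]2c1ccccc1`, a methoxy group sits on C7, directly next to the reacting carbon C4, and a phenyl group sits on the reacting nitrogen N6. The other reacting carbon, C8, carries one hydrogen, as does C4, and the ring oxygen links these two carbons. The step drawn here, read from left to right, is a hetero-Diels-Alder reaction of a diene with a heterodienophile. Partner A is `CO[c:7]1[cH:3][cH:8]o[cH:4]1`, which bears C3, C4, C7 and C8, and partner B is `[O:1]=[N:6]c1ccccc1`, which bears O1 and N6. Comparing the two sides of the drawing, two bonds form, C8-N6 and C4-O1, and they link C8 and C4 through N6 and O1. C3-C7 rises to a double bond, while C8-C3, C7-C4 and N6-O1 each drop to a single bond. How long are the two new bonds at the saddle point, and which has come further? How high is the climb, and where does the step end?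

The exo transition state holds the reacting atoms in a ring of six atoms, with C8-N6 at 1.77 Å and C4-O1 at 2.08 Å at the transition state. To compare the progress of the bonds, note that bond orders are Wiberg bond orders in the IAO basis and charges are IAO charges, at B3LYP-D3(BJ)/def2-SVP. At the transition state, C8-N6 is further along than C4-O1, because the bond order of C8-N6 at the transition state, 0.62, is larger than that of C4-O1, 0.39. In terms of change, C8-N6 has made 65% of its change in bond order at the transition state, while C4-O1 has made 41% of its change in bond order. The drawn bonds take part as well: the same structure has C3-C7 with a bond order of 1.53 and N6-O1 with a bond order of 1.30. Where on the path does this structure lie? The two forming bonds have made 53% of their change in bond order on average, and the structure carries a synchronicity of 0.77 at the transition state. The transition state is central, and the path has a single stage. Does electron density reach partner B on the way? On O1 the path runs from a charge of -0.27 e on O1 at the reactant end of the path to a charge of -0.39 e on O1 at the transition state.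

The height of the climb comes next. Unless something else is named, an energy here is an enthalpy at M06-2X/def2-TZVP on geometries from B3LYP-D3(BJ)/def2-SVP in the gas phase and a barrier is counted from the separated molecules. To pass the saddle point, the two molecules have to cross a 20.4 kcal/mol barrier above the separated molecules, in enthalpy at M06-2X/def2-TZVP//B3LYP-D3(BJ)/def2-SVP in the gas phase. Which orbital pair lies closer for the exchange of electrons? The gap from the HOMO of partner B to the LUMO of partner A at B3LYP-D3(BJ)/def2-SVP, 6.4 eV, is larger than the gap from the HOMO of partner A to the LUMO of partner B at B3LYP-D3(BJ)/def2-SVP, 3.1 eV. What does it cost to bend each partner into its shape at the saddle point? The electronic distortion energy of partner B at B3LYP-D3(BJ)/def2-SVP in the gas phase, 5.4 kcal/mol, is smaller than that of partner A, 28.9 kcal/mol. Set against this cost is an electronic interaction energy of -20.2 kcal/mol between the two distorted partners at the transition state at B3LYP-D3(BJ)/def2-SVP in the gas phase. Where does the step end? The computed end point is a reaction energy of -7.8 kcal/mol between the separate, relaxed molecules of the two sides, in enthalpy at M06-2X/def2-TZVP//B3LYP-D3(BJ)/def2-SVP in the gas phase.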